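The bonds to be made and broken are those of `[C-:9]#[O+:4].[H]/N=[C:2](\C(=O)O)[NH:1]O>>[H]/N=[C:2](\C(=O)O)[C:9](=[O:4])[NH:1]O`: C9-C2 and N1-C9 form, and N1-C2 breaks. The steps classed with this one are steps that start from two molecules, taken from a public data set and computed anew; they share one pattern of bonds with it: a carbon-carbon bond forms, a carbon-nitrogen bond forms, a carbon-nitrogen bond breaks and a carbon-oxygen triple bond becomes a double bond. The sorting looks at the changing bonds and at which of them share an atom, at nothing beyond in the molecules; the members hold up to 10 non-hydrogen atoms. Carbon monoxide supplies C9 and O4, which are joined by a triple bond, with a formal negative charge on C9 and a formal positive charge on O4. The other molecule is built around C2, which carries three substituents: a carboxylic acid group on a carbon-carbon single bond, an imine nitrogen on a double bond, with one hydrogen on that nitrogen, and N1 on a single bond. Besides C2, N1 bears one hydrogen and a hydroxyl group on a nitrogen-oxygen single bond. The reacting atoms of this molecule are therefore a carbon and a nitrogen that are already bonded to each other, and C9 is the one atom that comes to stand between them. At the saddle point, C2, N1 and C9 form a ring of three atoms, and O4 lies outside that ring. C9-O4, a triple bond in the reactant, is a double bond in the product, which carries no formal charges. In the product, C9 is a carbonyl carbon bearing O4, C2 and N1; C2 bears C9 in place of N1, and N1 bears C9 in place of C2. B3LYP-D3(BJ)/def2-SVP for energies, geometries and harmonic frequencies alike, ideal gases at 298.15 K and 1 atm each; in this class two molecules meet at the saddle point, and barriers count from the separated molecules. The Gibbs free energy of activation is the electronic barrier plus the changes in zero-point energy and thermal enthalpy, plus the entropy term, which is minus the temperature times the change in entropy. The electronic barrier of this step, 59.8 kcal/mol, becomes 69.6 kcal/mol in free energy: the correction amounts to +9.8 kcal/mol. Taken alone the entropy term amounts to +11.0 kcal/mol; joining two freely moving molecules into one unit at the saddle point trades translation and rotation for vibration. Counted over 66 of the class's steps, the correction has a median of +10.5 kcal/mol; the middle four fifths reach from +9.5 kcal/mol to +11.4 kcal/mol; the step told here lies inside that range. With only the electronic barrier of a further step in hand: add 10.5 kcal/mol, keep 1.0 kcal/mol as margin; at least four of five counted steps lay inside. For this step the sum is 70.3 kcal/mol, the computed barrier 69.6 kcal/mol: a gap of 0.7 kcal/mol, inside the margin. On the same geometries the more reliable ωB97M-V/def2-TZVP gives this step an electronic barrier of 68.9 kcal/mol.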